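`C/[C:8](=[CH:2]/[C:1](CC#N)=[O:6])[O:9][SiH:3](C)C`

Two bonds carry this case: O6-Si3 has to be made and O9-Si3 has to be broken, as you can read from `C/[C:8](=[CH:2]/[C:1](CC#N)=[O:6])[O:9][SiH:3](C)C>>C[C:8](/[CH:2]=[C:1](/CC#N)[O:6][SiH:3](C)C)=[O:9]`. As drawn, from left to right, this step is a 1,5-shift of a silyl group between the two oxygens of a silyl enol ether of a 1,3-dicarbonyl compound.

Start with the reactant. What is Si3 attached to? To O9, and beyond that it carries one hydrogen and two methyl groups. O9 is joined to C8, and C8 also bears a methyl group and a double bond to C2. C2 carries one hydrogen and is joined by a single bond to C1. C1 is a carbonyl carbon: it has its double bond to O6 and carries a methylene group, and that methylene carbon bears the cyano group. Now trace the path from one oxygen to the other: O9, C8, C2, C1, O6. How many carbons do you pass? Three. The two ends of that chain differ, then, with a methyl group on C8 and the cyano-bearing methylene group on C1.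

What does the product have that the reactant lacks? O6-Si3 forms and O9-Si3 breaks. Along the chain, C8-O9 rises to a double bond and C2-C8 drops to a single bond, while C1-C2 rises to a double bond and O6-C1 drops to a single bond. C8 is now a carbonyl carbon beside its methyl group, and C1 bears O6, now joined to silicon, beside the methylene group. Si3 keeps its hydrogen and its two methyl groups.

The geometries come from B3LYP-D3(BJ)/def2-SVP; the barriers, electronic energies in the gas phase, count from the reactant at its lowest located minimum. At M06-2X/def2-TZVP this step's barrier is 11.0 kcal/mol, at ωB97M-V/def2-TZVP 8.8 kcal/mol: a move by -2.2 kcal/mol. Among the 100 steps of its class computed alike the median move is -1.3 kcal/mol; between -1.8 kcal/mol and -0.6 kcal/mol lie eight of ten: this step lies under the lower end of that span. In eight of ten or more of these steps the class's median, added to the barrier at M06-2X/def2-TZVP, gave the barrier at ωB97M-V/def2-TZVP to within 0.7 kcal/mol: on a next step of the class computed alike allow for that much. This step's own sum, 9.7 kcal/mol, misses its barrier at ωB97M-V/def2-TZVP by 0.9 kcal/mol: more than the allowance; without the median added the miss is 2.2 kcal/mol; this step is itself among the 100 steps counted.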